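The question is which bonds have to be made and broken between the labelled atoms in the step `Clc1cccc(-c2cn[c:3]([N:5]=[N+:6]=[N-:4])[n:9]c2)c1>>Clc1cccc(-c2cn[c:3]3[n:5][n:6][n:4][n:9]3c2)c1`, and what each molecule on its two sides is.

The step drawn here, read from left to right, is an azide-tetrazole ring closure.

The one bond to be made is N9-N4, and the drawing marks no bond as broken. The reactant `[N-:4]=[N+:6]=[N:5][c:3]1ncc(-c2cccc(Cl)c2)c[n:9]1` is a single molecule: a pyrimidine ring that carries the azide group, a chain of three nitrogen atoms, on ring carbon C3, and a chlorophenyl group on the ring carbon opposite C3, with the chlorine meta to the bond between the two rings. The chain starts at N5, which is bonded to C3, passes through N6 and ends at the terminal atom N4. As drawn, N6 bears a formal positive charge and N4 a formal negative charge, while N9 is a ring nitrogen of the pyrimidine. The new bond N9-N4 joins the end of the chain to that ring nitrogen and closes a five-membered ring of C3, N5, N6, N4 and N9. The product `Clc1cccc(-c2cn[c:3]3[n:5][n:6][n:4][n:9]3c2)c1` is again a single molecule, a fused bicycle in which the new ring, with four nitrogen atoms and one carbon, shares C3 and N9 with the six-membered ring. Neither formal charge appears in the product as drawn. C3-N5, a single bond in the reactant, gains double-bond character as a member of the new ring. N6-N4, drawn double in the reactant, is a ring bond of the product.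

Everything here is at B3LYP-D3(BJ)/def2-SVP in the gas phase, the geometries and harmonic frequencies too; both reaction energies are taken between the reactant and the product, each at its lowest located minimum, the reactant side's energy being taken off the product side's; the class is one in which one molecule becomes another; each species counts as an ideal gas at 1 atm, 298.15 K.

For this step the calculation gives a reaction energy of 6.5 kcal/mol in electronic energy and of 8.5 kcal/mol in free energy: its correction is +2.0 kcal/mol.

By itself the entropy term is +1.8 kcal/mol: no molecule is gained or lost, so little free motion is traded for vibration or back; the rest of the correction, +0.2 kcal/mol, is zero-point energy and thermal enthalpy.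

Whatever the class, over 14,077 computed steps in which one molecule becomes another, the largest with 26 non-hydrogen atoms, the corrections have their median at 0.0 kcal/mol; -1.7 kcal/mol to +2.8 kcal/mol holds four in five; for a step whose class is not counted, that gives: the electronic reaction energy as it stands, margin 2.8 kcal/mol.

The 401 steps counted for this class have their median correction at +2.2 kcal/mol, and four in five of the corrections lie between +1.9 kcal/mol and +2.7 kcal/mol; this step's own correction lies inside that range.

The finer rule puts the reaction energy in free energy of a further step of the class at its electronic reaction energy plus 2.2 kcal/mol, margin 0.5 kcal/mol, as far as that range reaches from the median; the two margins come from how far the corrections scatter; the error of the level itself is in neither.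

Worked on this step, the rule by the count of molecules keeps 6.5 kcal/mol; computed: 8.5 kcal/mol; 2.0 kcal/mol apart, inside the count's margin of 2.8 kcal/mol.

The class's rule on this step: 6.5 kcal/mol plus 2.2 kcal/mol gives 8.7 kcal/mol, 0.2 kcal/mol from the computed 8.5 kcal/mol, inside the class's margin of 0.5 kcal/mol; on this step the class's rule is the closer of the two.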